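Here is the reaction as drawn, `O=[C:9]=[C:8](Cl)Cl.COC[C:6]#[CH:5]>>COC[C:6]1=[CH:5][C:8](Cl)(Cl)[C:9]1=O`, and you can read the two new bonds straight off it: C8-C5 and C9-C6 have to form. No bond is drawn as breaking outright. The step drawn here, read from left to right, is a [2+2] cycloaddition of a ketene with an alkyne to a cyclobutenone. Partner A is `O=[C:9]=[C:8](Cl)Cl`, which bears C8 and C9, and partner B is `[CH:5]#[C:6]COC`, which bears C5 and C6.

Now look at the old bonds. C8-C9 is drawn double on the left and single on the right, and C6-C5 is drawn triple on the left and double on the right. What sits on the reacting atoms? C9 carries the oxygen, C8 carries both chlorines, C5 carries a hydrogen, and C6 carries the methoxymethyl group. So C8-C5 joins the carbon with the chlorines to the alkyne end with the hydrogen, and C9-C6 joins the carbon with the oxygen to the alkyne carbon with the methoxymethyl group. The product holds a four-membered ring.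

One definition before the questions: by bond order is meant the Wiberg bond order in the IAO basis, by charge the IAO charge, at B3LYP-D3(BJ)/def2-SVP. Do the two new bonds grow in step, or has one of them come further at the saddle point? Which partner gives electrons to the other?

Start with the transition state itself, which has a single imaginary frequency of 165i cm-1. Its geometry shows 2.81 Å for C8-C5 and 1.74 Å for C9-C6 at the transition state. For scale, the product end of the path has C8-C5 measuring 1.51 Å at the product end of the path and C9-C6 measuring 1.50 Å. How far has each bond come? The optimised structure has a C8-C5 bond order of 0.14 at the transition state and a C9-C6 bond order of 0.53. Put as progress, C8-C5 has made 13% of its change in bond order, and C9-C6 has made 53% of its change in bond order. At the transition state, C8-C5 is less advanced than C9-C6. What does the motion through the saddle point look like? C9-C6 makes up 97% of the stretching of the two forming bonds in the imaginary mode, and C8-C5 makes up 3% of the stretching of the two forming bonds in the imaginary mode.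

And the old bonds? The calculation finds a C8-C9 bond order of 1.41 at the transition state and a C6-C5 bond order of 2.31. Where does the saddle point lie between the two ends? On average the two forming bonds stand at 33% of their change in bond order, and the transition state is early.

Now the electrons: partner B has given up 0.27 e of charge at the transition state, and partner A has taken up 0.27 e of charge at the transition state. What about the frontier orbitals? The gap from the HOMO of partner A to the LUMO of partner B at B3LYP-D3(BJ)/def2-SVP, 7.1 eV, is larger than the gap from the HOMO of partner B to the LUMO of partner A at B3LYP-D3(BJ)/def2-SVP, 4.8 eV.

That leaves the energy. How high is the climb? Unless something else is named, an energy here is an electronic energy with zero-point energy at ωB97M-V/def2-TZVP on geometries from B3LYP-D3(BJ)/def2-SVP in the gas phase and a barrier is counted from the complex of the two partners. In the calculation the step has a barrier of 21.9 kcal/mol in electronic energy with zero-point energy above the complex of the two partners at ωB97M-V/def2-TZVP//B3LYP-D3(BJ)/def2-SVP in the gas phase. And where does the step end? The path closes with a -49.1 kcal/mol reaction energy in electronic energy with zero-point energy between the minima at the two ends of the path at ωB97M-V/def2-TZVP//B3LYP-D3(BJ)/def2-SVP in the gas phase.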